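How far along its path does the saddle point of this step lie, and where does that place the step among the others of its class? At the reactant end of the path, before any bond has started to change, the step is drawn as `COC(=O)[C@:7]12[C@@H](c3nccs3)C[C@H:6]([CH:4]=[CH:3]1)[O:9][C:1]2=O>>COC(=O)[C:7]1=[CH:3][CH:4]=[CH:6]C[C@@H]1c1nccs1.O=[C:1]=[O:9]`. As drawn, from left to right, this step is a retro-Diels-Alder loss of carbon dioxide from the bicyclic adduct of a 2-pyrone and an alkene.

The reactant is a bicycle with two bridgehead carbons, C7 and C6, joined by three bridges of two atoms each. One bridge is the double bond C3-C4, with C3 attached to C7 and C4 attached to C6. Another is the lactone bridge: the carbonyl carbon C1 is attached to C7, the oxygen O9 is attached to C6, and C1 and O9 are bonded to each other. The remaining bridge consists of two unlabelled carbons, a methine carbon attached to C7 and a methylene carbon attached to C6.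

The reacting atoms carry the following groups. C7 has no hydrogen, and its fourth substituent is a methyl ester group. The methine carbon next to C7 bears a thiazole ring, joined through the ring carbon that lies between nitrogen and sulfur. C6, C3 and C4 each carry one hydrogen, and C1 carries a carbonyl oxygen.

Two bonds break in this step: C7-C1 and C6-O9. These are the two links that tie the lactone bridge to the bridgeheads. No bond forms between atoms that were unconnected in the reactant. The atoms C1 and O9 depart with the carbonyl oxygen as carbon dioxide, `O=[C:1]=[O:9]`, and O9-C1 rises to a double bond. In the six-membered carbocycle that stays behind, C7-C3 rises to a double bond, C4-C6 rises to a double bond, and C3-C4 drops to a single bond.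

That carbocycle is the cyclohexadiene `COC(=O)[C:7]1=[CH:3][CH:4]=[CH:6]C[C@@H]1c1nccs1`. The ester group stays on C7, now an alkene carbon at one end of the diene, and the methylene carbon is attached to C6 at the other end. Of the three stereocentres drawn in the reactant, the carbon bearing the thiazole ring remains one in the product, while C7 and C6 become alkene carbons.

Counted from the minimum at the reactant end of the path, the energies are electronic, at B3LYP-D3(BJ)/def2-SVP in the gas phase; how far a bond has come is measured by the share made of its change in Wiberg bond order from end to end of the path. 29.2 kcal/mol up to the saddle point, -18.0 kcal/mol from end to end of the path. The saddle point has C7-C1 at 1.88 Å (bond order 0.51) and C6-O9 at 2.07 Å (bond order 0.32). 54%: so far, on the mean, the two breaking bonds have come at the saddle point; over 246 steps of the class, computed alike, the median is 54%, and the middle eight tenths run from 53% to 55%: this step lies at that median. Cut in two at their median reaction energy, -9.5 kcal/mol, these steps stand so: the more downhill half has its saddle points at a median of 54%, the other half at 54%: within a point of each other: in this class the two halves do not part; this step is of the more downhill half. Beside two other classes computed alike, from the most downhill on, each with its median reaction energy and the median of how far the bonds have come at its saddle points: a 1,3-dipolar cycloaddition of a nitrile imine to a carbonyl group, 66 steps: -43.4 kcal/mol, 26%; this step's class, 246 steps: -9.5 kcal/mol, 54%; a loss of dihydrogen from a five-membered ring (a 1,4-elimination across the ring), 189 steps: +10.5 kcal/mol, 47%. Over the steps of this step's class the bond in C7-C1's place is the further along at the saddle point in 0 of every 100, the one in C6-O9's place in 100; in 0 the two are level or no call can be made; in this step C6-O9 is the further along. A next step of this step's class has one point to allow for around the class's median: eight of ten or more of its steps keep within that. On the same geometries the more reliable ωB97M-V/def2-TZVP gives this step a barrier of 36.2 kcal/mol and a reaction energy of -13.4 kcal/mol.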